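Start with what sits on the reacting carbons of `CC(=O)N/[CH:6]=[CH:7]/[CH2:3][CH2:1]/[CH:4]=[CH:8]/C`. C6 is an alkene carbon that carries the nitrogen of the acetamide group, and it is double-bonded to C7. C8 is an alkene carbon that carries a methyl group, and it is double-bonded to C4. Between the two alkenes lie the methylene carbons C3 and C1, joined to each other by a single bond. In the product `CC(=O)N[C@@H:6]([C@H:8](C)[CH:4]=[CH2:1])[CH:7]=[CH2:3]` the ends have met. C8-C6 forms and C1-C3 breaks. C4-C1 rises to a double bond and C3-C7 rises to a double bond, while C8-C4 drops to a single bond and C7-C6 drops to a single bond. The reacting atoms form a ring of six atoms at the transition state, in a chair shape. The nitrogen ends up on a saturated carbon, next to the carbon with the methyl group, and each of these two carbons bears a vinyl group.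

The forecaster reasoned that the amide nitrogen on C6 acts as a donor into its alkene and would stabilise the transition state. It expected the barrier to come out somewhat under that of a plain diene without substituents, and it thought the methyl group would add little. For the reaction energy, the forecaster argued that terminal alkenes should be poorer in stability than internal ones. It also reasoned that the nitrogen would give up its conjugation with the alkene at a further cost, and that the added branching would pay back only part of this. The step was therefore expected to cost energy overall.

A word on conventions comes before any figure: energies are given in electronic energy at ωB97M-V/def2-TZVP//B3LYP-D3(BJ)/def2-SVP in the gas phase, unless something else is named, and a barrier is counted from the reactant at its lowest located minimum. For the climb to the chair saddle point, the calculation finds a barrier in electronic energy above the reactant at its lowest located minimum at ωB97M-V/def2-TZVP//B3LYP-D3(BJ)/def2-SVP in the gas phase that comes to 40.3 kcal/mol. The blind forecast of 30.0 kcal/mol for the barrier in electronic energy above the reactant at its lowest located minimum at ωB97M-V/def2-TZVP//B3LYP-D3(BJ)/def2-SVP in the gas phase was 10.3 kcal/mol too low. Across the whole step, the two sides are separated by a reaction energy of 2.9 kcal/mol in electronic energy between the separate, relaxed molecules of the two sides at ωB97M-V/def2-TZVP//B3LYP-D3(BJ)/def2-SVP in the gas phase. On that balance between diene and product, the blind forecast of 6.0 kcal/mol for the reaction energy in electronic energy between the separate, relaxed molecules of the two sides at ωB97M-V/def2-TZVP//B3LYP-D3(BJ)/def2-SVP in the gas phase was 3.1 kcal/mol too high.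

The same saddle point can be quoted with other figures. With the saddle point and the minima on both sides kept as optimised at B3LYP-D3(BJ)/def2-SVP, the barrier in electronic energy above the reactant at its lowest located minimum in the gas phase comes to 35.5 kcal/mol at B3LYP-D3(BJ)/def2-SVP, 35.3 kcal/mol at B3LYP-D3(BJ)/6-31G(d), 38.4 kcal/mol at M06-2X/def2-TZVP, 38.0 kcal/mol at PBE0-D3(BJ)/def2-SVP and 40.3 kcal/mol at ωB97M-V/def2-TZVP. Taken one by one against the method of the geometry, in electronic energy in the gas phase, the change from B3LYP-D3(BJ)/def2-SVP to B3LYP-D3(BJ)/6-31G(d)//B3LYP-D3(BJ)/def2-SVP moves the barrier, counted from the reactant at its lowest located minimum, by 0.3 kcal/mol, which counts as about the same. Next, in electronic energy in the gas phase, the change from B3LYP-D3(BJ)/def2-SVP to PBE0-D3(BJ)/def2-SVP//B3LYP-D3(BJ)/def2-SVP raises the barrier, counted from the reactant at its lowest located minimum, by 2.5 kcal/mol. Then, in electronic energy in the gas phase, the change from B3LYP-D3(BJ)/def2-SVP to M06-2X/def2-TZVP//B3LYP-D3(BJ)/def2-SVP raises the barrier, counted from the reactant at its lowest located minimum, by 2.9 kcal/mol.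

The surrounding medium comes last. For toluene, going from the gas phase to a conductor-like polarizable continuum model of toluene at B3LYP-D3(BJ)/def2-SVP, in electronic energy, moves the barrier, counted from the reactant at its lowest located minimum, by 0.3 kcal/mol, which counts as about the same, and going from the gas phase to the SMD (solvation model based on density) continuum model of toluene at B3LYP-D3(BJ)/def2-SVP, in electronic energy, moves the barrier, counted from the reactant at its lowest located minimum, by 0.5 kcal/mol, which counts as about the same. For acetonitrile, going from the gas phase to a conductor-like polarizable continuum model of acetonitrile at B3LYP-D3(BJ)/def2-SVP, in electronic energy, moves the barrier, counted from the reactant at its lowest located minimum, by 0.6 kcal/mol, which counts as about the same, and going from the gas phase to the SMD (solvation model based on density) continuum model of acetonitrile at B3LYP-D3(BJ)/def2-SVP, in electronic energy, moves the barrier, counted from the reactant at its lowest located minimum, by 0.1 kcal/mol, which counts as about the same.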